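`CO[C:5]1=[C:3](C2OCCO2)[CH2:9][S:1](=O)(=O)[CH2:2]1>>CO[C:5]([C:3](C1OCCO1)=[CH2:9])=[CH2:2].O=[S:1]=O`

`CO[C:5]1=[C:3](F)[CH2:9][S:1](=O)(=O)[CH2:2]1>>CO[C:5]([C:3](F)=[CH2:9])=[CH2:2].O=[S:1]=O`

The two reactions drawn here belong to one class: read from left to right, each is a cheletropic loss of sulfur dioxide from a 3-sulfolene to a diene.

The single change between the two structures is the group on C3: the 1,3-dioxolan-2-yl member carries a 1,3-dioxolan-2-yl ring there, attached through the ring carbon that stands between its two oxygens, and the fluoro member carries a fluorine atom. Everything else is common to both reactants. Each holds a ring of five atoms, one sulfur and four carbons. In this ring S1 is bonded to C2 and C9, C2 to C5, C5 to C3 and C3 to C9. S1 carries two oxygens, C2 and C9 are methylene carbons, C5 carries a methoxy group, and C3-C5 is the double bond of the ring. In both reactions C9-S1 and C2-S1 break, and no new sigma bond forms. C3-C5 drops to a single bond, while C9-C3 and C5-C2 each rise to a double bond. The changed group thus stands on an atom that loses no sigma bond, directly next to C9, one end of a breaking bond. The products are sulfur dioxide, made up of S1 and its two oxygens, and an open-chain diene with the carbon chain C2, C5, C3, C9, in which C2 and C9 are the methylene ends.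

A barrier means, for both members, the height above the reactant at its lowest located minimum; every barrier below is an electronic energy in the gas phase; both levels use one set of geometries, optimised at B3LYP-D3(BJ)/def2-SVP; a gap is called only where it is larger than 1.0 kcal/mol.

At B3LYP-D3(BJ)/def2-SVP one finds a barrier of 17.0 kcal/mol for the 1,3-dioxolan-2-yl member and of 19.5 kcal/mol for the fluoro member: the 1,3-dioxolan-2-yl member has the lower barrier, by 2.5 kcal/mol.

The barriers at B3LYP-D3(BJ)/def2-TZVP are 24.1 kcal/mol for the 1,3-dioxolan-2-yl member and 24.0 kcal/mol for the fluoro member: 0.1 kcal/mol apart, and so too close to call.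

Between B3LYP-D3(BJ)/def2-SVP and B3LYP-D3(BJ)/def2-TZVP the two barriers move by +7.1 kcal/mol (the 1,3-dioxolan-2-yl member) and +4.5 kcal/mol (the fluoro member); with its sign, as the fluoro member's barrier less the 1,3-dioxolan-2-yl member's, the gap reads +2.5 kcal/mol and then -0.1 kcal/mol: a move of 2.6 kcal/mol.

Taking the counted pairs of the class together, 397 pairs of 293 reactions, a barrier's move has a median size of 5.1 kcal/mol, a gap's move one of 0.5 kcal/mol, and eight of ten gaps move by no more than 1.2 kcal/mol; among the 225 pairs with a called gap at B3LYP-D3(BJ)/def2-SVP the order is the same at B3LYP-D3(BJ)/def2-TZVP for 183, the other way round for none and too close to call for 42; this pair is among those counted.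

For a further pair of this class, carry the gap over from B3LYP-D3(BJ)/def2-SVP to B3LYP-D3(BJ)/def2-TZVP unchanged and allow 1.2 kcal/mol, which covers eight cases of ten; a single barrier is another matter: its median move, 5.1 kcal/mol, is at least twice the gap's, 0.5 kcal/mol; these numbers are on the change of level alone, not on how true either level is.

Here the gap moves by 2.6 kcal/mol, which is beyond the allowance of 1.2 kcal/mol; the 1,3-dioxolan-2-yl member has the lower barrier at B3LYP-D3(BJ)/def2-SVP; at B3LYP-D3(BJ)/def2-TZVP the two are too close to call.

How often such an estimate holds was counted on some computed cases of the class; for further cases it may hold less often.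

Outside that comparison, on the same geometries, the more reliable ωB97M-V/def2-TZVP gives barriers of 32.1 kcal/mol for the 1,3-dioxolan-2-yl member and 32.4 kcal/mol for the fluoro member.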